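Exam question: for the step `C[C@@:6](O)(N[CH:1]=[O:5])[CH:7]=O>>C[C@@:6]1(O)N[C@@H:1]1[O:5][CH:7]=O`, which bonds change between which atoms, what barrier does the step have, and what margin serves on a further step of its class? The steps of one class all share one pattern of changing bonds between the same elements; in this step a carbon-carbon bond forms, a carbon-oxygen bond forms, a carbon-carbon bond breaks and a carbon-oxygen double bond becomes a single bond; the members are steps that start from one molecule, taken from two public data sets and computed anew. Of a structure only the changing bonds, and which of them have an atom in common, decide on membership; 10 non-hydrogen atoms is the largest member's size. C6 carries a methyl group, a hydroxyl group, the nitrogen of a formamide group and the formyl carbon C7. C7 is an aldehyde carbon, bonded to C6, one hydrogen and a doubly bonded oxygen. C1 is the carbonyl carbon of the formamide group: it bears one hydrogen, the nitrogen and O5, which is joined to it by a double bond. The nitrogen links C1 to C6. In the step, C6-C1 forms, C7-O5 forms, C6-C7 breaks and C1-O5 drops to a single bond. At the saddle point, C6, C1, O5 and C7 form a ring of four atoms. The product is an aziridine that carries a formate ester: its ring of three atoms consists of C6, C1 and the nitrogen. C1 now bears O5 as a singly bonded ester oxygen, C6 bears C1 in place of C7, and C7 is the formate carbon on O5. In this class one molecule passes through the saddle point; level, geometries and harmonic frequencies: B3LYP-D3(BJ)/def2-SVP, gas phase; both barriers count from the minimum at the reactant end of the path. Zero-point energy is what a molecule's vibrations keep at absolute zero; a barrier takes in its change from starting point to saddle point. The electronic barrier of this step, 86.9 kcal/mol, becomes 85.1 kcal/mol with zero-point energy: the correction amounts to -1.8 kcal/mol. Among 118 steps of this class the correction runs from -3.8 kcal/mol to -1.5 kcal/mol in four cases of five, with -2.3 kcal/mol as its median; the step told here lies inside that range. On a further step of the class take 2.3 kcal/mol off the electronic barrier and keep a margin of 1.5 kcal/mol: that held in at least four of five counted steps. Here: 86.9 kcal/mol less 2.3 kcal/mol leaves 84.6 kcal/mol, against 85.1 kcal/mol computed: 0.5 kcal/mol apart, inside the margin.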